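A tert-butyl group and a meta-fluorophenyl group stand on the two carbons of the reacting chain in `CC(C)(C)[C:4](=[O:8])[N-:1][N+:3]#[C:2]c1cccc(F)c1>>CC(C)(C)[c:4]1[o:8][c:2](-c2cccc(F)c2)[n:3][n:1]1`.

The step drawn here, read from left to right, is a ring closure of an N-acyl nitrile imine to a 1,3,4-oxadiazole.

What is the molecule on the left? It is an open chain with no ring among the reacting atoms. C4 carries the tert-butyl group, is double-bonded to O8 and is single-bonded to N1. N1 bears a formal negative charge and is bonded to N3, which bears a formal positive charge. N3 is triple-bonded to C2, and C2 carries the fluorophenyl group, whose fluorine stands meta to the ring carbon attached to C2.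

What is the molecule on the right? It is a five-membered ring with two substituents and no formal charge anywhere. O8 is now bonded to both C4 and C2, C4 is double-bonded to N1, C2 is double-bonded to N3, and the two nitrogens are bonded to each other. Left and right are isomers, as no atom enters or leaves.

Which bonds are new, and which are gone? C2-O8 is the one new bond, and it closes the ring. No link between two atoms is gone; the change elsewhere lies in how the bonds are drawn. C4-O8 drops to a single bond. N1-C4 rises to a double bond. C2-N3 is drawn triple on the left and double on the right.

What changes at the two atoms of the new bond? C2 has two neighbours on the left and three on the right, and O8 has one on the left and two on the right.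

Reaction energies are differences between the reactant and the product, each at its lowest located minimum; electronic energies in the gas phase are used throughout; one set of geometries, optimised at B3LYP-D3(BJ)/def2-SVP, serves both levels. From B3LYP-D3(BJ)/def2-SVP to ωB97M-V/def2-TZVP this step's reaction energy goes from -33.2 kcal/mol to -43.1 kcal/mol; the shift is -9.9 kcal/mol. In this class, with 134 steps counted, the median shift is -8.9 kcal/mol, with eight of ten between -9.7 kcal/mol and -8.1 kcal/mol; this step is not among those counted; it lies under that span. Given a further step of the class, the class's rule gives that step's reaction energy at ωB97M-V/def2-TZVP as the one at B3LYP-D3(BJ)/def2-SVP less 8.9 kcal/mol; 0.8 kcal/mol is the margin (how far that span reaches from its median); the margin tells how well the one level can stand in for the other in this class, not how accurate either is. On this step: -33.2 kcal/mol less 8.9 kcal/mol gives -42.1 kcal/mol, against -43.1 kcal/mol at ωB97M-V/def2-TZVP; the two values lie 1.0 kcal/mol apart, outside the margin; the rule aside, 9.9 kcal/mol separates the value at B3LYP-D3(BJ)/def2-SVP from the value at ωB97M-V/def2-TZVP.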